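On seeing `[cH:2]1[c:7](cc(c(O)[c:10]1[O:6][CH2:4][CH:9]=[CH2:1])[N+](=O)[O-])-c1n(C)ncc1>>[CH2:1]([CH:9]=[CH2:4])[C@@H:2]1[C:7](c2ccnn2C)=CC([N+]([O-])=O)=C([C:10]1=[O:6])O` the forecaster thought that the step would have to pay for giving up the benzene ring and that it should be clearly uphill. As drawn, the step is the Claisen rearrangement of an allyl aryl ether.

What can be read from the drawing alone? In the reactant O6 joins the ring carbon C10 to the allyl chain at C4, and that chain ends in the terminal alkene carbon C1. C2 is the ring carbon next to C10 and bears a hydrogen. In the product C1 is bonded to C2, C4 is the terminal alkene carbon, and O6 is a carbonyl oxygen on C10. So C1-C2 forms and C4-O6 breaks.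

What has to be known next? Two things: how high the barrier is, and how long these two bonds are at the saddle point. For the barrier the forecaster reasoned from the parent allyl aryl ether in the gas phase. The nitro group should stabilise the dienone, and it should make the aryloxy fragment a better leaving partner. The pyrazolyl group on C7 was thought to have a small net effect. The hydroxyl group might bind O6 in the reactant, and the forecaster mistakenly expected that contact to weaken as the bond breaks and raise the barrier slightly, though in a Claisen rearrangement such a hydrogen bond normally strengthens. The forecaster concluded that these effects would roughly cancel with a small net lowering. The forecaster pictured bond breaking ahead of bond making at the saddle point. C4-O6 should be clearly stretched. The forecaster expected C1-C2 to stay long, since the ring should be a less nucleophilic partner at C2 and the oxygen fragment should depart early.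

What kind of calculation stands behind the answers? A neural network potential named OrbMol v2 gave both geometries and energies. Counting starts at the reactant-side minimum, in gas-phase electronic energy.

What is the barrier, then? The step demands a barrier of 35.0 kcal/mol. The blind forecast of 36.0 kcal/mol for the barrier turned out 1.0 kcal/mol too high. And the product? The computation finds a reaction energy of 8.0 kcal/mol, between the two end minima. The path was traced from one starting conformer.

How far have the bonds changed at the transition state? That question needs a measure. Bond orders are Wiberg's, from GFN2-xTB. The two bonds of the drawing show C4-O6 with a bond order of 0.33 at the saddle and C1-C2 with a bond order of 0.37. On the oxygen and allyl side stand O6-C10 with a bond order of 1.46, C9-C4 with a bond order of 1.48 and C1-C9 with a bond order of 1.45. The ring bonds at C2 show C10-C2 with a bond order of 1.23 and C2-C7 with a bond order of 1.18.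

What remains is the distance for each of the two bonds. The reactant has C4-O6 measuring 1.44 Å at the start of the path, against C4-O6 at 2.05 Å at the transition state. The guess of 2.15 Å for C4-O6 came out 0.10 Å too long. The product has C1-C2 at 1.56 Å at the product end, against C1-C2 at 2.13 Å at the saddle. The guess of 2.35 Å for C1-C2 ended up 0.22 Å too long. The potential aims to copy ωB97M-V in def2-TZVPD. A shift fitted to DFT on related steps lowered the energy of the saddle point by three tenths of a kcal/mol.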